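What changes, bond by bond, when this selenoxide comes apart?

Look at the reaction as drawn: `C[Se@@:7](=[O:3])[C:1]1([CH3:2])CCCC1>>C[Se:7][OH:3].C1CC[C:1](=[CH2:2])C1`. As drawn, from left to right, this step is a selenoxide syn elimination.

Selenium Se7 carries a methyl group, a double bond to oxygen O3 and a single bond to C1. The carbon skeleton holds a cyclopentane ring. C1 belongs to that ring and also bears the methyl carbon C2, and H2 is one of the hydrogens on C2. H2 leaves C2 and passes to O3: the H2-O3 bond forms and the H2-C2 bond breaks. The C1-Se7 bond breaks as well, and the C1-C2 bond rises to a double bond. Two molecules result. One is methylenecyclopentane, with C2 as its methylene end. The other has Se7 singly bonded to its methyl group and to O3, and O3 bears the former H2.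

Every structure stays as optimised in the gas phase; a solvent model changes the energy alone; barriers are heights above the reactant at its lowest located minimum; one level serves throughout, B3LYP-D3(BJ)/def2-SVP, and the energies are electronic. For this step a barrier of 17.1 kcal/mol in the gas phase stands beside one of 19.3 kcal/mol in a conductor-like polarizable continuum model of acetonitrile, and the shift is +2.2 kcal/mol. Taking the 134 counted steps of the class together, a median shift of +2.1 kcal/mol is found, and a span of +0.8 kcal/mol to +3.0 kcal/mol for eight of ten; this step is one of the counted; it lies within that span. For a further step that belongs to this class, its barrier in the gas phase plus 2.1 kcal/mol stands for the one in the conductor-like model of acetonitrile, plus or minus 1.3 kcal/mol (so far does the span reach from its median); the margin is on the shift alone, not on how true the continuum model is; with 1.3 kcal/mol of margin on 2.1 kcal/mol, eight cases of ten share the sign of the shift, while its size runs from +0.8 kcal/mol to +3.0 kcal/mol. Carried out on this step, the rule gives 17.1 kcal/mol plus 2.1 kcal/mol, that is 19.2 kcal/mol, beside 19.3 kcal/mol computed in the conductor-like model of acetonitrile, so that 0.1 kcal/mol lies between the two, inside the margin; with nothing added the gap would be 2.2 kcal/mol. With the geometries unchanged, a better level, ωB97M-V/def2-TZVP, gives this step a gas-phase barrier of 25.5 kcal/mol.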